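`[C@@H]1(C(C)C)c2ccc(cc2OC([C:5]1=[CH2:7])=O)OC.F[C:3](F)F`

How far apart are C3 and C7 at the transition state, and how much has the C7-C5 double bond stretched there? Note to self, the step as drawn: `[C@@H]1(C(C)C)c2ccc(cc2OC([C:5]1=[CH2:7])=O)OC.F[C:3](F)F>>[C:5]1(C(=O)Oc2cc(OC)ccc2[C@H]1C(C)C)[CH2:7][C:3](F)(F)F`

The drawing shows an addition of a carbon radical to the methylene end of an alkene that bears a carbonyl group.

Reading the structures: the substrate is a six-membered ring ester fused to a benzene ring that carries a methoxy group. C7 is a methylene end, with two hydrogens and C5 as its only neighbours. C5 carries the carbonyl carbon of the ester and the ring carbon bearing the isopropyl group. The trifluoromethyl radical brings C3 with its three fluorines. One new bond, C7-C3, forms, and no bond breaks as drawn. C7-C5 turns into a single bond, and in the product C5 has three neighbours and carries the unpaired electron.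

Open points: how close does C3 stand to C7 at the saddle point, does C7-C5 respond there, how high is the climb, and where does the step finish?

Geometry comes next. The reactant alkene has C7-C5 at 1.33 Å in the path's first minimum. The next picture has C7-C3 of length 2.46 Å at the saddle point, beside C7-C5 of length 1.34 Å in the transition state. The remaining picture has C7-C3 measuring 1.52 Å at the end of the path, beside C7-C5 at 1.49 Å in the path's last minimum.

Now the energies: barriers count from the two partners' complex, as gas-phase electronic energy. Behind both geometries and energies stands the neural network potential OrbMol v2.

How high is the climb? The step carries a barrier of 1.8 kcal/mol. And where does it finish? The calculation closes the step with a -42.3 kcal/mol reaction energy, from one end of the path to the other. The barrier starts from one arrangement and conformer of the partners, and a lower one may exist. The potential aims to copy ωB97M-V with def2-TZVPD.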